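Bonds to make and break in `O=C(C(F)(F)F)[C:1]#[N+:5][S-:6].C1CC[C:3](=[O:7])C1>>O=C(C(F)(F)F)[C:1]1=[N:5][S:6][C:3]2(CCCC2)[O:7]1`: C1-O7 and S6-C3 are new on the product side, none is gone outright, C1-N5 is a triple bond on the left and a double bond on the right, and O7-C3 drops to a single bond. The step drawn here, read from left to right, is a 1,3-dipolar cycloaddition of a nitrile sulfide to a carbonyl group. The left-hand molecule is built on a chain of three atoms, C1, N5 and S6, with N5 singly bonded to S6. N5 carries a formal positive charge and S6 a formal negative charge. C1 has one substituent, a trifluoroacetyl group: a ketone carbonyl whose carbon also bears the trifluoromethyl group. The other reactant is cyclopentanone, a five-membered carbocycle made of four methylene carbons and the carbonyl carbon C3, with O7 as the carbonyl oxygen. The product is a single molecule with no formal charges and two five-membered rings. The new ring runs C1, N5, S6, C3, O7 and back to C1, and it holds two carbons and one atom each of nitrogen, sulfur and oxygen. C3 is the spiro atom, shared by this ring and the carbocycle, and its four neighbours are O7, S6 and two methylene carbons. C1 is bonded to O7, to N5 and to the carbonyl carbon of the trifluoroacetyl group. Electronic energies in the gas phase are used throughout; a reaction energy is the difference between the separate, relaxed molecules of the two sides; the two levels differ in how the energy is computed, not in the structures: the geometries are those of B3LYP-D3(BJ)/def2-SVP. This step's reaction energy is -23.8 kcal/mol at B3LYP/def2-SVP and -31.4 kcal/mol at B3LYP-D3(BJ)/def2-SVP: the reaction energy shifts by -7.6 kcal/mol. In this class, with 63 steps counted, the shift has its median at -7.3 kcal/mol; -9.4 kcal/mol to -5.6 kcal/mol holds eight of ten; this step is among those counted and lies inside that span. Given a further step of the class, the estimate of the reaction energy at B3LYP-D3(BJ)/def2-SVP is the value at B3LYP/def2-SVP less 7.3 kcal/mol, allowing 2.1 kcal/mol, as far as that span reaches from the median; what the margin covers is the shift's spread among the counted steps, not the error of either level. For this step the rule yields -23.8 kcal/mol less 7.3 kcal/mol, that is -31.1 kcal/mol, against -31.4 kcal/mol at B3LYP-D3(BJ)/def2-SVP; the two values lie 0.3 kcal/mol apart, inside the margin. For steps of this kind the more reliable ωB97M-V/def2-TZVP puts the reaction energy about 10 kcal/mol lower than B3LYP-D3(BJ)/def2-SVP does, which would make it about -41 kcal/mol for this step.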